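The trifluoromethyl member, `Cn1cc(C(F)(F)F)[n:3][c:9]1[N:4]=[N+:8]=[N-:2]>>Cn1cc(C(F)(F)F)[n:3]2[c:9]1[n:4][n:8][n:2]2`, and the trifluoromethoxy member, `Cn1cc(OC(F)(F)F)[n:3][c:9]1[N:4]=[N+:8]=[N-:2]>>Cn1cc(OC(F)(F)F)[n:3]2[c:9]1[n:4][n:8][n:2]2`. As drawn, from left to right, either reaction is an azide-tetrazole ring closure.

Same in both: the ring, its methyl group, the azide chain and the labels on the reacting atoms. Each reactant is an imidazole, a five-membered ring with two nitrogens and three carbons, and a methyl group sits on one of the two nitrogens. The other ring nitrogen is N3. C9 stands between the two ring nitrogens and carries the azide chain, which runs from N4 through N8 to N2, its free end. In both reactions N3-N2 forms, and no bond breaks as drawn. C9-N4 rises to a double bond, and N4-N8 and C9-N3 drop to single bonds. The one changed group sits on the ring carbon bonded to N3: the trifluoromethyl member has a trifluoromethyl group there, and the trifluoromethoxy member has a trifluoromethoxy group, attached to that carbon through its oxygen. This carbon is a direct neighbour of the reacting atom N3 and forms no new bond itself. Each product is a bicycle of two fused five-membered rings, an imidazole ring and a tetrazole ring, and it keeps the methyl group and the changed group.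

The energies at both levels rest on the geometries optimised at B3LYP-D3(BJ)/def2-SVP; both members' barriers are counted from the reactant at its lowest located minimum; electronic energy and the gas phase apply to every barrier here; which barrier is the lower is said only for gaps over 1.0 kcal/mol. At B3LYP/def2-SVP, the trifluoromethyl member has a barrier of 28.2 kcal/mol and the trifluoromethoxy member one of 29.6 kcal/mol; the gap is 1.4 kcal/mol, and the lower barrier is the trifluoromethyl member's. The barriers at B3LYP-D3(BJ)/def2-SVP are 27.6 kcal/mol for the trifluoromethyl member and 28.9 kcal/mol for the trifluoromethoxy member, a gap of 1.3 kcal/mol with the trifluoromethyl member as the lower. Between B3LYP/def2-SVP and B3LYP-D3(BJ)/def2-SVP the two barriers move by -0.6 kcal/mol (the trifluoromethyl member) and -0.7 kcal/mol (the trifluoromethoxy member); taken as the trifluoromethoxy member's barrier less the trifluoromethyl member's, the gap is +1.4 kcal/mol at B3LYP/def2-SVP and +1.3 kcal/mol at B3LYP-D3(BJ)/def2-SVP, a move of 0.1 kcal/mol. Among 442 counted pairs that 386 reactions of the class form, barriers move by 0.6 kcal/mol in the median, gaps by 0.1 kcal/mol, each taken without its sign; in eight of ten pairs the gap moves by 0.1 kcal/mol at most; of the 89 pairs whose gap is called at B3LYP/def2-SVP, the order at B3LYP-D3(BJ)/def2-SVP is the same in 82, the reverse in none and too close to call in 7; this pair is one of those counted. Where a further pair of the class comes in, the gap at B3LYP-D3(BJ)/def2-SVP is usually found within 0.1 kcal/mol of the gap at B3LYP/def2-SVP; against a gap's 0.1 kcal/mol, a barrier's own median move is 0.6 kcal/mol: twice as much or more; none of these numbers says how accurate either level is. This pair's gap moves by 0.1 kcal/mol, within the allowance of 0.1 kcal/mol; the pair's order holds: the trifluoromethyl member has the lower barrier at B3LYP/def2-SVP and at B3LYP-D3(BJ)/def2-SVP.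

How often such an estimate holds was counted on some computed cases of the class; for further cases it may hold less often.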